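`N[CH:8]1O[CH2:2]1.[CH-:6]=[N+:3]=[CH2:9]`

What has to change for this step to happen? Two bonds are made, C8-C6 forms and C2-C9 forms, while C8-C2 breaks. Written out, the step is `N[CH:8]1O[CH2:2]1.[CH-:6]=[N+:3]=[CH2:9]>>N[CH:8]1O[CH2:2][CH2:9][N:3]=[CH:6]1`.

Read from the drawings, `N[CH:8]1[CH2:2]O1` is a three-membered ring of C8, C2 and an oxygen atom, with an amino group on C8. Its partner `[CH-:6]=[N+:3]=[CH2:9]` is a chain of three atoms, C6, N3 and C9, drawn with a negative formal charge on C6 and a positive one on N3. The carbon-carbon bond of the small ring opens, and the chain is taken in between its two carbons. The product `N[CH:8]1[CH:6]=[N:3][CH2:9][CH2:2]O1` is therefore a six-membered ring, in which the oxygen atom still joins C8 and C2.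

How high is the barrier of such a step? A sceptic asks at once what such a number means: counted from where, in which kind of energy, in which medium, at which level? Here barriers are counted from the separated molecules; unless something else is named they are given in electronic energy, in the gas phase, at B3LYP-D3(BJ)/def2-SVP. That level is also the one at which the geometries were optimised; the other two levels are single points on those geometries.

How much does the number depend on the level chosen? Two shifts have to be known. For one, going from B3LYP-D3(BJ)/def2-SVP to M06-2X/def2-TZVP//B3LYP-D3(BJ)/def2-SVP, in electronic energy in the gas phase, raises the barrier, counted from the separated molecules, by 4.0 kcal/mol. For the other, going from B3LYP-D3(BJ)/def2-SVP to ωB97M-V/def2-TZVP//B3LYP-D3(BJ)/def2-SVP, in electronic energy in the gas phase, raises the barrier, counted from the separated molecules, by 3.5 kcal/mol.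

What, then, are the barriers themselves, level by level? In the calculation, on the geometries optimised at B3LYP-D3(BJ)/def2-SVP, the saddle point's and those of the minima on both sides, the barrier in electronic energy above the separated molecules in the gas phase comes to 49.3 kcal/mol at B3LYP-D3(BJ)/def2-SVP, 53.4 kcal/mol at M06-2X/def2-TZVP and 52.8 kcal/mol at ωB97M-V/def2-TZVP.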